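Let us start with what the forecaster could see, and what not. On the board there were the two drawn molecules, the product, the list of bonds that change, the method and the medium. No energy, no length, no bond order of the calculation was on the board. We put ourselves in that position for a moment before we look at any number.

The reaction as drawn is `[H]/N=[CH:3]\[O:4]C.C[C:7]#[N:9]>>[H]/N=[CH:3]\[N:9]=[C:7](\C)[O:4]C`. To fix names, partner A is `[H]/N=[CH:3]\[O:4]C`, which bears C3 and O4, and partner B is `C[C:7]#[N:9]`, which bears C7 and N9. Reading the drawing, C3 carries a hydrogen, an imine nitrogen and the methoxy oxygen O4. C7 carries a methyl group and the triple bond to N9. On the way to `[H]/N=[CH:3]\[N:9]=[C:7](\C)[O:4]C`, C3-N9 forms, C7-O4 forms and C3-O4 breaks. The methoxy group is handed over from one carbon to the other, and the four reacting atoms C3, O4, C7 and N9 form a ring of four atoms at the saddle point.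

Now the reasoning from the structures alone. The forecaster judged the nitrile nitrogen to be a weak nucleophile and the carbon that it attacks to be only a middling electrophile. It reasoned that the nitrile would have to bend and give up part of its triple bond while the carbon-oxygen bond of the other molecule is being stretched. The forecaster thought that the methyl group would do next to nothing for the barrier. It reasoned that the imine nitrogen would feed electron density toward its carbon as the oxygen departs, and that this should keep the cost from becoming extreme. The barrier was expected in the range that the forecaster assumed for exchanges of this kind between neutral partners lacking activation. For the geometry, the forecaster pictured an exchange in which the old bond to oxygen would be stretched but still there and the new bond to oxygen would be forming but still long. Breaking and making should have come equally far along, and the forecaster concluded that the saddle point would be central.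

We turn to the optimised saddle point and begin with the oxygen that changes hands. On its new side we find a C7-O4 distance of 1.76 Å at the transition state. That length against the blind one: the forecast of 1.98 Å for C7-O4 came out 0.22 Å too long. For orientation, the same contact ends as a C7-O4 distance of 1.35 Å at the product end of the path. On the side that the oxygen leaves, the starting value is a C3-O4 distance of 1.36 Å at the reactant end of the path, and the stretched bond shows a C3-O4 distance of 1.76 Å at the transition state. The forecast of 1.93 Å for C3-O4 came out 0.17 Å too long. The fourth edge of the ring, between carbon and nitrogen, appears with a C3-N9 distance of 1.94 Å.

How far have these bonds come? A word on terms: by bond order is meant the Wiberg bond order in the IAO basis, by charge the IAO charge, at B3LYP-D3(BJ)/def2-SVP. With that in hand, C3-O4 has made 53% of its change in bond order at the transition state, and C7-O4 has made 42% of its change in bond order. For the remaining bond, C3-N9 has made 36% of its change in bond order. The nitrile itself keeps a C7-N9 bond order of 2.32. Over the ring as a whole, on average the three forming and breaking bonds stand at 44% of their change in bond order. On where the saddle point stands along the path, the blind forecast that the transition state would be central holds: the transition state is central.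

What does it cost to get there? Our convention: energies are given in electronic energy at ωB97M-V/def2-TZVP//B3LYP-D3(BJ)/def2-SVP in the gas phase, unless something else is named, and a barrier is counted from the complex of the two partners. We can split the climb into what each molecule pays to be deformed and what the two then do to each other, and the 44.2 kcal/mol of electronic energy to distort partner A, the 10.4 kcal/mol of electronic energy to distort partner B and the electronic interaction energy of 5.5 kcal/mol between them add up to the barrier of 60.1 kcal/mol in electronic energy above the separated molecules at B3LYP-D3(BJ)/def2-SVP in the gas phase. Between the two ends of the path the calculation finds a -1.5 kcal/mol reaction energy in electronic energy between the minima at the two ends of the path at ωB97M-V/def2-TZVP//B3LYP-D3(BJ)/def2-SVP in the gas phase. The height of the saddle point, counted in the way the blind number was counted, comes out as a 69.3 kcal/mol barrier in electronic energy above the complex of the two partners at ωB97M-V/def2-TZVP//B3LYP-D3(BJ)/def2-SVP in the gas phase. Set beside it, the blind forecast of 46.0 kcal/mol for the barrier in electronic energy above the complex of the two partners at ωB97M-V/def2-TZVP//B3LYP-D3(BJ)/def2-SVP in the gas phase came out 23.3 kcal/mol too low.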